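`CC(C[CH2:3]C)[C:6](N)=[O:1]`

The forecaster thought at once of the four atoms C3, H3, O1 and C6 packed into one small ring. Let us put the structures on the board and see what it had before it. The reactant is `CC(C[CH2:3]C)[C:6](N)=[O:1]`, an open-chain primary amide, and the product is `CC1C[CH:3](C)[C:6]1(N)[OH:1]`, a four-membered carbocycle that carries a hydroxyl and an amino group on C6. Between the two pictures C3-C6 forms, O1-H3 forms and C3-H3 breaks. The reacting atoms at the saddle point make a ring of four.

The forecaster reasoned that partial bonds in so small a ring would have to be badly bent. It reasoned that the hydrogen would have to be largely detached from carbon before oxygen could take it up, so the forecaster expected a costly step. The forecaster argued that the amino group would feed electron density into the carbonyl group, and it thought that C6 would then be reluctant to accept a new carbon. The forecaster held that the cyclic product should be much less stable than the open amide. It concluded that the transition state should be late. It pictured the carbon-carbon contact as already close to a single bond, and it pictured the hydrogen as nearer to oxygen than to carbon but still stretched away from it.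

Now we turn to the geometry of the saddle point itself. The calculation gives 2.44 Å for C3-C6 and 1.05 Å for O1-H3 and 1.85 Å for C3-H3 at the transition state. Before we read any bond orders we fix the convention: bond orders are Wiberg bond orders in the IAO basis and charges are IAO charges, at B3LYP-D3(BJ)/def2-SVP on the data set's geometries. On the new carbon-carbon bond, C3-C6 has made 23% of its change in bond order at the transition state. On the hydrogen's two bonds, O1-H3 has made 69% of its change in bond order, and C3-H3 has made 79% of its change in bond order. Setting the ring closure beside each of these two: O1-H3 is further along than C3-C6 at the transition state, and C3-H3 is further along than C3-C6 at the transition state. For the three bonds as a group, on average the three forming and breaking bonds stand at 57% of their change in bond order at the transition state. The carbonyl bond is the fourth one to ask about, and the calculation gives C6-O1 with a bond order of 1.17. The charges the calculation gives are -0.47 e on C3 and 0.45 e on C6.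

Next we need energies, and for these the level is B3LYP-D3/TZVP in the gas phase and the energies are given in electronic energy, unless something else is named; a barrier is counted from the reactant as the data set optimised it on its own. The energies are the RGD1 data set's own, at B3LYP-D3/TZVP; the set assigned the saddle point to this reaction with a trained classifier and reports no path followed from it at a DFT level; bond orders and charges are ours, at B3LYP-D3(BJ)/def2-SVP on the data set's geometries. For the forward step the calculation gives a 91.0 kcal/mol barrier in electronic energy at B3LYP-D3/TZVP in the gas phase (above the reactant as the data set optimised it on its own). Between the two sides it gives a reaction energy of 33.0 kcal/mol in electronic energy at B3LYP-D3/TZVP in the gas phase (between the molecules of the two sides, each as the data set optimised it on its own). For the way back it gives a reverse barrier of 58.0 kcal/mol in electronic energy at B3LYP-D3/TZVP in the gas phase (above the product as the data set optimised it on its own).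

We can now go through the guesses one at a time. On the height of the step, the blind forecast of 76.0 kcal/mol for the barrier in electronic energy at B3LYP-D3/TZVP in the gas phase (above the reactant as the data set optimised it on its own) came out 15.0 kcal/mol too low. On the carbon-carbon contact, the blind forecast of 2.05 Å for C3-C6 at the transition state came out 0.39 Å too short. On the hydrogen's distance to oxygen, the forecast of 1.30 Å for O1-H3 came out 0.25 Å too long. On the character of the saddle point, the blind forecast that the transition state would be late does not hold: the saddle point is central.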